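Look at the drawing before anything else: `CC(C)CC1([S@H+:1][SiH2-:8])CC1>>CC(C)CC1([S:1][SiH3:8])CC1`. On the left, a three-membered carbon ring carries an isobutyl group on one corner. That same corner carries S1. S1 bears a formal plus charge and holds H1, and its other neighbour is Si8, which bears a formal minus charge and two hydrogens of its own. On the right both formal charges are gone, and Si8 has three hydrogens.

The step drawn here, read from left to right, is a shift of a hydrogen from sulfur to silicon in the Lewis adduct of a silylene with a single thiol molecule, the second half of the insertion into the S-H bond, computed in the gas phase.

What has to change? The Si8-H1 bond forms and the S1-H1 bond breaks, and H1 passes between two atoms that are already bonded to each other. The ring and the isobutyl group stay as drawn. That leaves you with a few questions. Where does H1 stand at the saddle point? What becomes of the two formal charges on the way there? How high is the climb, and where does the step end?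

Start with the lengths. You begin from S1-H1 at 1.35 Å at the reactant end of the path. The optimised saddle point has 1.65 Å for Si8-H1 and 1.62 Å for S1-H1 at the transition state. For comparison, you finish with Si8-H1 at 1.49 Å at the product end of the path.

How far has each bond come? The bond orders are of Wiberg's kind, in the IAO basis and the charges are IAO charges, at B3LYP-D3(BJ)/def2-SVP. At the saddle point you find Si8-H1 with a bond order of 0.54 at the transition state and S1-H1 with a bond order of 0.43. The bond between the two heavy atoms, drawn single on both sides, stands with Si8-S1 with a bond order of 0.77. As for progress, Si8-H1 has covered 58% of the way to its product bond order, and S1-H1 has covered 58% of the way to its product bond order. Which of the two has come further? Si8-H1 and S1-H1 are about equally far along at the transition state, with a synchronicity of 1.00 at the transition state. And where does that put the saddle point between reactant and product? This is a central transition state, and the path runs in one stage.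

Now the charges. Which atom gives up electrons while H1 travels? The calculation starts you with Si8 with a charge of -0.08 e at the reactant end of the path and S1 with a charge of 0.22 e. At the saddle point you then read Si8 with a charge of 0.17 e at the transition state and S1 with a charge of -0.02 e.

So how high is the climb? Unless something else is named, barriers are counted from the minimum at the reactant end of the path and given in electronic energy, in the gas phase, at ωB97M-V/def2-TZVP//B3LYP-D3(BJ)/def2-SVP. The step costs you a barrier that comes to 17.5 kcal/mol in electronic energy above the minimum at the reactant end of the path at ωB97M-V/def2-TZVP//B3LYP-D3(BJ)/def2-SVP in the gas phase. And where does it end? The path closes with a -46.9 kcal/mol reaction energy in electronic energy between the minima at the two ends of the path at ωB97M-V/def2-TZVP//B3LYP-D3(BJ)/def2-SVP in the gas phase.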